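`C[C:6]1=[C:9](c2c(F)c(F)c(F)c(F)c2F)[CH2:7][O:5][S@@:4](=O)[CH2:2]1>>C[C:6]([C:9](c1c(F)c(F)c(F)c(F)c1F)=[CH2:7])=[CH2:2].O=[S:4]=[O:5]`

`C[C:6]1=[C:9](c2cccc([N+](=O)[O-])c2)[CH2:7][O:5][S@@:4](=O)[CH2:2]1>>C[C:6]([C:9](c1cccc([N+](=O)[O-])c1)=[CH2:7])=[CH2:2].O=[S:4]=[O:5]`

The pair shown is made of two reactions of a single class: from left to right as drawn, a retro-hetero-Diels-Alder loss of sulfur dioxide from a sultine to a diene each time.

Common to both reactions is the ring on the left-hand side: a sultine of six atoms, running S4, O5, C7, C9, C6, C2 and closed by the bond from C2 to S4, with a double bond between C6 and C9, a methyl group on C6 and an oxygen outside the ring on S4. The right-hand side holds two molecules in place of that one. Sulfur dioxide contains S4 and O5; the open-chain diene contains C2, C6, C9 and C7 in a row, with C2 and C7 as its methylene ends. Two ring bonds are lost between the two sides: C2-S4 breaks, and C7-O5 breaks. C2-C6 rises to a double bond. C9-C7 rises to a double bond. C6-C9 drops to a single bond. O5-S4 rises to a double bond. The one group that is changed is the aryl group on C9. In the pentafluorophenyl member it is a benzene ring with fluorine on all five free positions; in the 3-nitrophenyl member it is a benzene ring with one nitro group, at position three counted from the carbon attached to C9. On the left-hand side this group stands directly on C9, a ring atom whose bonds change, and on the right-hand side it stands on that same atom, now an inner carbon of the diene next to the methylene end C7. The fluorine atoms and the nitro group sit further off, on the benzene ring, away from every bond that changes.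

Neither the kind of energy nor the level changes: each number is an electronic reaction energy at B3LYP-D3(BJ)/def2-SVP; lower means more negative or less positive, and a lower member is named only where the two differ by more than 1.0 kcal/mol; one definition serves both members: right-hand side less left-hand side, taken between the separate, relaxed molecules of the two sides; the four numbers rest on the structures optimised in the gas phase.

In the gas phase, 17.6 kcal/mol is computed as the reaction energy of the pentafluorophenyl member, 16.5 kcal/mol as that of the 3-nitrophenyl member: the 3-nitrophenyl member is lower in reaction energy by 1.1 kcal/mol.

The reaction energies in a conductor-like polarizable continuum model of toluene are 18.0 kcal/mol (the pentafluorophenyl member) and 17.1 kcal/mol (the 3-nitrophenyl member): a difference of 0.9 kcal/mol, too close to call.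

The difference, the 3-nitrophenyl member's reaction energy less the pentafluorophenyl member's, is itself a reaction energy: that of a formal exchange, the 3-nitrophenyl member's reaction run forwards and the pentafluorophenyl member's run backwards.

As the medium changes, the pentafluorophenyl member's reaction energy shifts by +0.4 kcal/mol, the 3-nitrophenyl member's by +0.6 kcal/mol; the difference between the two changes by 0.2 kcal/mol, from -1.1 kcal/mol to -0.9 kcal/mol.

Within the class (240 counted pairs from 221 reactions), 0.2 kcal/mol is the median size of a difference's change, 0.3 kcal/mol that of a reaction energy's shift; in eight pairs out of ten the change is 0.4 kcal/mol or less; a lower member can be named in the gas phase in 132 pairs: in the conductor-like model of toluene the same member is lower in 125, the other in none, and the call is too close in 7; this pair is part of that count.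

For a pair of the class that was not counted, take the difference in the conductor-like model of toluene to be its value in the gas phase: within 0.4 kcal/mol of that value eight times out of ten; the lower member stays the lower in 125 of 132 pairs that can be ranked; for a single reaction energy the median shift is 0.3 kcal/mol, above the difference's 0.2 kcal/mol yet under two times that; agreement between the two settings is counted; the accuracy of the continuum model is a separate matter.

For this pair the rule is off by 0.2 kcal/mol, a miss within the 0.4 kcal/mol that covers eight pairs in ten; the ranking that can be given in the gas phase, with the 3-nitrophenyl member lower, is too close to call in the conductor-like model of toluene.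

How often such an estimate holds was counted on some computed cases of the class; for further cases it may hold less often.

A basis as small as def2-SVP describes oxidised sulfur poorly. On the same geometries the more reliable ωB97M-V/def2-TZVP gives gas-phase reaction energies of +10.6 kcal/mol for the pentafluorophenyl member and +10.0 kcal/mol for the 3-nitrophenyl member.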